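Groups at the reacting atoms in `COc1ccc([C:4]#[N+:2][CH2-:7])cc1.C[CH:1]=[CH2:8]>>COc1ccc([C:4]2=[N:2][CH2:7][CH2:8][C@@H:1]2C)cc1`: a para-methoxyphenyl ring on C4, a methyl group and one hydrogen on C1, and plain methylene ends at C7 and C8. The step drawn here, read from left to right, is a 1,3-dipolar cycloaddition of a nitrile ylide to an alkene.

Take the two partners one at a time. The nitrile ylide `[CH2-:7][N+:2]#[C:4]c1ccc(OC)cc1` has a chain of three atoms: C4, N2, C7. C4 is drawn with a triple bond to N2, N2 carries the formal positive charge, and C7 carries the formal negative charge, with a single bond joining it to N2. The two ends of this chain, C4 and C7, are the atoms that react. The alkene `[CH2:8]=[CH:1]C` brings C1 and C8, joined by a double bond; C1 is its substituted end and C8 its unsubstituted end.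

The pairing as drawn puts the carbon with the aryl ring on the carbon with the methyl group, and methylene on methylene. C4-C1 forms and C7-C8 forms, two new carbon-carbon bonds in the same step. C1-C8 drops to a single bond. The nitrogen in the middle of the chain takes part in neither new bond, and every atom of both partners stays in the product.

What is new in `COc1ccc([C:4]2=[N:2][CH2:7][CH2:8][C@@H:1]2C)cc1` is a five-membered ring with one nitrogen in it, closed by those two bonds. C4 now bears the aryl ring and a double bond to N2, both formal charges are gone, and C1 is a stereocentre, drawn as one configuration, with its methyl group and one hydrogen.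

Counted from the separated molecules: electronic energies, gas phase, geometries from B3LYP-D3(BJ)/def2-SVP throughout. This step's barrier reads 11.1 kcal/mol at B3LYP/def2-SVP and 4.3 kcal/mol at B3LYP-D3(BJ)/def2-SVP, a move by -6.8 kcal/mol. For that change the class's median is -7.1 kcal/mol over 102 steps computed alike; eight of ten lie between -8.1 kcal/mol and -6.3 kcal/mol; this step lies inside that span. What to allow for on a next step of this class computed alike: 1.0 kcal/mol around the barrier at B3LYP/def2-SVP with the class's median added, as in eight of ten or more of these steps. Held against this step: the sum, 4.0 kcal/mol, lies 0.3 kcal/mol from the barrier at B3LYP-D3(BJ)/def2-SVP, 4.3 kcal/mol: inside the allowance.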